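Question: for the fragmentation `CC[N:5]([NH2:2])[NH:8][CH:9](C)[CH3:7]>>[H]/[N:8]=[CH:9]/C.[H]/[N:2]=[N:5]\CC.[CH4:7]`, how high is the barrier, how long are the two bonds to the migrating hydrogen at the saddle point, and where between the two ends does the transition state stand?

The forecaster thought at once of a closed cycle of six atoms. Reading the reactant `CC[N:5]([NH2:2])[NH:8][CH:9](C)[CH3:7]` as drawn, H2 sits on N2, N2 is bonded to N5, N5 to N8, N8 to C9, and C9 carries the methyl carbon C7, which takes up H2. The forecaster pictured the hydrogen passing from one end of this chain to the other while the chain comes apart into three fragments. As drawn, N2-H2 breaks, C7-H2 forms, N5-N8 breaks and C9-C7 breaks. The fragments are the imine `[H]/N=C/C`, the diazene `[H]/N=N\CC` and methane `C`.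

On the barrier, the forecaster reasoned that several features would make the step costly. It reasoned that the hydrogen goes to a saturated carbon, so that it would sit in a poorly stabilised bridge. It argued that the carbon-carbon bond of the isopropyl group is strong and would have to be given up to a great extent on the way. The ethyl group and the remaining methyl group were thought to lend the developing double bonds only limited support. Against this, the forecaster judged that the weak bonds between the nitrogen atoms should take something off the cost, though the barrier would stay high.

On the geometry, the forecaster assumed that the hydrogen would stand roughly midway in a transfer of this kind. It reasoned that the hydrogen should remain somewhat closer to its donor nitrogen, because the bond to carbon would still be developing. The transition state as a whole was expected to be balanced between reactant and product character.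

Now the calculation, beginning with the geometry. The reacting atoms form a ring of six atoms at the saddle point. The bond to the departing hydrogen starts from an N2-H2 distance of 1.03 Å at the reactant end of the path, and the optimised saddle point has an N2-H2 distance of 1.12 Å at the transition state. For this donor bond, the forecast of 1.27 Å for N2-H2 was 0.15 Å too long, which counts as a hit. At the other end of the transfer, the hydrogen and the methyl carbon show a C7-H2 distance of 1.61 Å, on the way to a C7-H2 distance of 1.10 Å at the product end of the path. The blind forecast of 1.50 Å for C7-H2 at the transition state was 0.11 Å too short, which counts as a hit.

The two heavy-atom bonds of the chain come next. The bond between the nitrogen atoms begins with an N5-N8 distance of 1.41 Å at the reactant end of the path and reaches an N5-N8 distance of 2.07 Å at the transition state. The bond to the methyl group begins with a C9-C7 distance of 1.54 Å at the reactant end of the path and reaches a C9-C7 distance of 2.35 Å at the transition state.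

How far has each bond come in terms of bond order? Here by bond order is meant the Wiberg bond order in the IAO basis, by charge the IAO charge, at B3LYP-D3(BJ)/def2-SVP. For the two heavy-atom bonds, N5-N8 stands at 66% of its change in bond order at the transition state, and C9-C7 stands at 66% of its change in bond order. For the two bonds to hydrogen, N2-H2 stands at 29% of its change in bond order, and C7-H2 stands at 24% of its change in bond order. The two bonds that become double in the fragments appear as N5-N2 with a bond order of 1.48 and C9-N8 with a bond order of 1.59. As for the sequence, along the path N5-N8 changes before N2-H2, and along the path C7-H2 lags behind C9-C7. Along the path the bonds change in one stage. Over the whole set, the four forming and breaking bonds have made 46% of their change in bond order on average at the transition state. Concerning the place of the saddle point between the two ends, the blind forecast that the transition state would be central holds: the transition state is central.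

The methyl carbon deserves a look as it departs: the computed charges show C7 with a charge of -0.40 e at the reactant end of the path and C7 with a charge of -0.62 e at the transition state.

What remains is the energy. The convention is this: barriers are counted from the minimum at the reactant end of the path; unless something else is named they are given in electronic energy, in the gas phase, at ωB97M-V/def2-TZVP//B3LYP-D3(BJ)/def2-SVP. The step ends with a reaction energy of 11.9 kcal/mol in electronic energy between the minima at the two ends of the path at ωB97M-V/def2-TZVP//B3LYP-D3(BJ)/def2-SVP in the gas phase. For the climb itself, with the saddle point and the minima on both sides kept as optimised at B3LYP-D3(BJ)/def2-SVP, the barrier in electronic energy above the minimum at the reactant end of the path in the gas phase comes to 75.5 kcal/mol at B3LYP-D3(BJ)/def2-SVP, 86.1 kcal/mol at M06-2X/def2-TZVP and 86.2 kcal/mol at ωB97M-V/def2-TZVP. With regard to that height, the blind forecast of 44.0 kcal/mol for the barrier in electronic energy above the minimum at the reactant end of the path at ωB97M-V/def2-TZVP//B3LYP-D3(BJ)/def2-SVP in the gas phase was 42.2 kcal/mol too low.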